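What sits on the reacting atoms as drawn? The step reads `[CH:7]#[N+:4][NH-:6].Clc1ccccc1C[C:9]#[CH:8]>>Clc1ccccc1C[c:9]1[cH:7][n:4][nH:6][cH:8]1`. In `[CH:7]#[N+:4][NH-:6]`, C7 and N6 each carry one hydrogen, and N4 stands between them. In `[CH:8]#[C:9]Cc1ccccc1Cl`, C8 is the alkyne end with its hydrogen, and C9 bears a methylene group whose other end holds a benzene ring with chlorine on the adjacent ring carbon. As drawn, from left to right, this step is a 1,3-dipolar cycloaddition of a nitrile imine to an alkyne. Two bonds have to form, C7-C9 and N6-C8. The atoms C7, N4, N6, C8 and C9 then close a ring of five atoms.

The forecaster reasoned that the chlorophenyl ring would act as a spectator and that the barrier should be that of a parent dipole meeting an unactivated alkyne. The forecaster reasoned that two pi bonds would be traded for two sigma bonds. It thought the aromatic product and the spent high-energy dipole should make the step strongly downhill.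

What has to be known next is the height of the saddle point, and a height needs a convention. The setting, unless another is named: electronic energy, ωB97M-V/def2-TZVP//B3LYP-D3(BJ)/def2-SVP, the gas phase, with a barrier measured from the separated molecules. The calculation gives the saddle point a 9.0 kcal/mol barrier above the separated molecules, in electronic energy at ωB97M-V/def2-TZVP//B3LYP-D3(BJ)/def2-SVP in the gas phase. The blind forecast of 14.0 kcal/mol for the barrier in electronic energy above the separated molecules at ωB97M-V/def2-TZVP//B3LYP-D3(BJ)/def2-SVP in the gas phase was 5.0 kcal/mol too high.

What of the zero-point vibrations? The saddle point then has a 10.1 kcal/mol barrier above the separated molecules, in electronic energy with zero-point energy at ωB97M-V/def2-TZVP//B3LYP-D3(BJ)/def2-SVP in the gas phase. The enthalpy of activation is the heat content of the saddle point minus that of the starting molecules at constant pressure. Here the calculation arrives at a 9.6 kcal/mol barrier above the separated molecules, in enthalpy at ωB97M-V/def2-TZVP//B3LYP-D3(BJ)/def2-SVP in the gas phase. Free energy comes next, and the harmonic treatment yields a 21.6 kcal/mol barrier above the separated molecules, in free energy (harmonic, 1 atm) at ωB97M-V/def2-TZVP//B3LYP-D3(BJ)/def2-SVP in the gas phase. How much hangs on the low modes? Treated after Grimme, they give a 22.3 kcal/mol barrier above the separated molecules, in free energy (low modes after Grimme, 1 atm) at ωB97M-V/def2-TZVP//B3LYP-D3(BJ)/def2-SVP in the gas phase. And the standard state? The harmonic treatment now gives a 19.7 kcal/mol barrier above the separated molecules, in free energy (harmonic, 1 M) at ωB97M-V/def2-TZVP//B3LYP-D3(BJ)/def2-SVP in the gas phase. With the low modes treated after Grimme, that standard state gives a 20.4 kcal/mol barrier above the separated molecules, in free energy (low modes after Grimme, 1 M) at ωB97M-V/def2-TZVP//B3LYP-D3(BJ)/def2-SVP in the gas phase.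

From where is all this counted? A second starting point puts the saddle point at a 12.9 kcal/mol barrier above the complex of the two partners, in electronic energy at ωB97M-V/def2-TZVP//B3LYP-D3(BJ)/def2-SVP in the gas phase. In free energy the same zero yields a 15.6 kcal/mol barrier above the complex of the two partners, in free energy (low modes after Grimme, 1 M) at ωB97M-V/def2-TZVP//B3LYP-D3(BJ)/def2-SVP in the gas phase.

Where does the step lead? The path ends on a -106.0 kcal/mol reaction energy between the minima at the two ends of the path, in electronic energy at ωB97M-V/def2-TZVP//B3LYP-D3(BJ)/def2-SVP in the gas phase. The same path shows a -104.0 kcal/mol reaction energy between the minima at the two ends of the path, in electronic energy at B3LYP-D3(BJ)/def2-SVP in the gas phase. The two sides show a -109.6 kcal/mol reaction energy between the separate, relaxed molecules of the two sides, in electronic energy at ωB97M-V/def2-TZVP//B3LYP-D3(BJ)/def2-SVP in the gas phase. The blind forecast of -76.0 kcal/mol for the reaction energy in electronic energy between the separate, relaxed molecules of the two sides at ωB97M-V/def2-TZVP//B3LYP-D3(BJ)/def2-SVP in the gas phase was 33.6 kcal/mol too high.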